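`[N:6]1([C:1](=[O:5])[C@H:3]([CH2:4]C)C)[C@H:7]([CH2:8]C(C)C)c2nc(-c3ccccc3)cn2C[CH2:2]1`

I begin with the neighbours of C1-N6. On the carbon side sit O5, the carbonyl oxygen, and C3, a branched carbon that carries a hydrogen, a methyl group and an ethyl arm through C4. On the nitrogen side sit C2, a ring methylene, and C7, a ring carbon that carries a hydrogen and an isobutyl arm through C8. Here is the molecule: `[N:6]1([C:1](=[O:5])[C@H:3]([CH2:4]C)C)[C@H:7]([CH2:8]C(C)C)c2nc(-c3ccccc3)cn2C[CH2:2]1`. N6, C2 and C7 all belong to a saturated ring. That ring is fused to an imidazole, and C7 joins the imidazole directly. A further methylene links C2 to an imidazole nitrogen. The phenyl group hangs on the far side of the imidazole, away from the carbonyl.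

What happens here is a turn around the carbon-nitrogen bond in a tertiary amide. I hold the ring still in my mind and let the acyl group swing. The origin of both geometries and energies is OrbMol v2, a neural network potential. The drawing leaves me with questions. Which ring carbon faces O5 at each end of the motion? Does the nitrogen stay flat on the way? Does C1-N6 stretch at the top? Do the arms on C3 and C7 stay put? How tall is the barrier, and which form lies on top? Can the bond turn by another path?

I follow the torsions first. The torsion O5-C1-N6-C2 is about 175° at the start, 60° at the saddle and about -10° at the end. At the start the dihedral angle O5-C1-N6-C7 is about -5°, at the transition state -67°, at the end about -160°. C7 and C2 trade places: C7 is on the side of O5 at the start, C2 at the end. At the transition state C7 and C2 straddle the carbonyl plane and lean toward O5.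

Next I read the bonds around the carbonyl carbon. C1-N6 runs from 1.37 Å through 1.45 Å at the transition state to 1.37 Å. At the start C1-O5 is 1.22 Å, at the saddle point 1.20 Å, at the end 1.22 Å. At the transition state C1-C3 is 1.51 Å; it is 1.53 Å at the start and 1.52 Å at the end. Then I go to the nitrogen. At the start the angle sum at N6 is 360°, at the saddle point about 335°, at the end 354°. The potential was fitted to ωB97M-V/def2-TZVPD.

I look outward to the arms. The group joined through C3-C1 turns as well. The torsion angle C4-C3-C1-O5 reads 118° in the transition structure, against about 25° at the start and about -135° at the end. C7-C8 turns as well on the way.

The energies come last. Barriers count from the starting form, in gas-phase electronic energy. The path climbs over a barrier of 16.8 kcal/mol. The path was traced from a single starting conformer. Counted from the start, the final form is 3.5 kcal/mol higher. From the final form I read a return barrier of 13.3 kcal/mol. Only one of the two ways over the top was calculated.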